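`C[N:5](O)/[C:3](O)=[N:9]\[CH2:6]C`

The ring in which the bonds change has four atoms at the saddle point, C3, N5, C6 and N9, and these carry their labels in the reaction `C[N:5](O)/[C:3](O)=[N:9]\[CH2:6]C>>C[N:5](O)[CH2:6]C.O[C:3]#[N:9]`. The bonds that change in this step: a carbon-nitrogen bond forms, two carbon-nitrogen bonds break and a carbon-nitrogen double bond becomes a triple bond; the members of its class, steps that start from one molecule, drawn from a public data set and recomputed here, share this pattern. In the steps of one class the same bonds change and the same ones share an atom; the members have at most 9 non-hydrogen atoms. The reactant is one open-chain molecule built around C3, a carbon that bears a hydroxy group, a single bond to N5 and a double bond to N9. N5 has three single bonds: one to C3, one to a methyl group and one to a hydroxy group. N9 has two neighbours, C3 and C6, and carries no hydrogen. C6 is the methylene carbon of an ethyl group, bonded to N9 and to the methyl carbon of that group. No atom carries a formal charge in any of the three structures. Within the four reacting atoms, C6-N9 breaks, N5-C3 breaks, C6-N5 forms, and C3-N9 rises to a triple bond. One molecule gives two products. In the hydroxylamine, N5 now bears the ethyl group through its new bond to C6. In the second product, C3 bears the hydroxy group and the triple bond to N9, which is a terminal nitrogen. B3LYP-D3(BJ)/def2-SVP, gas phase, for energies, geometries and harmonic frequencies alike; in this class one molecule passes through the saddle point, and both barriers count from the minimum at the reactant end of the path. The zero-point energy is the vibrational energy left at absolute zero; the saddle point's share less the starting point's is added to the electronic barrier. In electronic energy the barrier is 83.5 kcal/mol, with zero-point energy 80.5 kcal/mol: this step's correction comes to -3.0 kcal/mol. 36 steps counted for the class: a median correction of -2.2 kcal/mol, four in five between -2.9 kcal/mol and -1.9 kcal/mol; this step's correction lies under that range. An estimate for a further step of the class: its electronic barrier with 2.2 kcal/mol taken off, give or take 0.7 kcal/mol; at least four counted steps in five bear that out. What the median correction gives here, 81.3 kcal/mol, misses the computed 80.5 kcal/mol by 0.8 kcal/mol: outside the margin.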